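A: Seen cold, with the structures alone: `CC(C)(C1CCC1)[c:1]1[n:3][s:2][c:6](=O)[o:8]1>>CC(C)(C1CCC1)[C:1]#[N+:3][S-:2].O=[C:6]=[O:8]`. The forecaster reasoned first that the ring would come apart with both bonds going at once.

B: Which bonds does the drawing itself commit us to?

A: The ring has five members: C1, N3, S2, C6 and O8. C1-O8 breaks and S2-C6 breaks. C6 carries a second oxygen outside the ring, and C1 carries a carbon with two methyl groups and a cyclobutyl ring.

B: Name the step.

A: The step drawn here, read from left to right, is a loss of carbon dioxide from a 1,3,4-oxathiazol-2-one to a nitrile sulfide.

B: How did the forecaster approach the height of the climb?

A: It thought the nitrile sulfide fragment should be high in energy, so the fragmentation should be endothermic on the electronic surface. It expected the alkyl group on C1 to act as an electron donor, and it expected that donor to lower the barrier slightly. The forecaster inferred a figure for the barrier from those two thoughts.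

B: And the shape of the saddle point?

A: The forecaster expected both ring bonds to stretch. The forecaster reasoned that S2-C6 should end up the longer of the two because it should start out the longer. An endothermic fragmentation should place the transition state toward the products, but the forecaster judged it central all the same.

B: Then the calculation. Where does the carbon-oxygen bond stand?

A: The optimised reactant has C1-O8 measuring 1.37 Å at the reactant end of the path, and the saddle point has C1-O8 measuring 2.07 Å at the transition state. The forecast of 1.98 Å for C1-O8 came out 0.09 Å too short, which counts as a hit.

B: Now the sulfur-carbon bond, at the same two points.

A: Here the optimised structures give S2-C6 measuring 1.79 Å at the reactant end of the path and then S2-C6 measuring 2.16 Å at the transition state. The forecast of 2.45 Å for S2-C6 came out 0.29 Å too long.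

B: Leave the distances aside. How far has each ring bond come?

A: The charges are IAO charges and the bond orders are of Wiberg's kind, in the IAO basis, at B3LYP-D3(BJ)/def2-SVP. The saddle point shows C1-O8 with a bond order of 0.26 at the transition state and S2-C6 with a bond order of 0.55. In terms of progress, C1-O8 has made 75% of its change in bond order, and S2-C6 has made 47% of its change in bond order. On average the two breaking bonds stand at 61% of their change in bond order. The blind forecast that the transition state would be central does not hold: the transition state is late.

B: Does the path break up into parts?

A: Along the path the bonds change in one stage. As for the sequence, along the path C1-O8 changes before S2-C6.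

B: What about the bonds that the drawing does not cut?

A: At the saddle point the calculation has C1-N3 with a bond order of 2.29 at the transition state and C6-O8 with a bond order of 1.53.

B: And the charges on the two atoms that part from their ring partners?

A: For sulfur, the reactant has S2 with a charge of 0.33 e at the reactant end of the path, and the saddle point has S2 with a charge of 0.09 e at the transition state. For the ring oxygen, the reactant has O8 with a charge of -0.30 e at the reactant end of the path, and the saddle point has O8 with a charge of -0.45 e at the transition state.

B: That leaves the energies.

A: What follows is electronic energy at ωB97M-V/def2-TZVP on geometries from B3LYP-D3(BJ)/def2-SVP in the gas phase wherever nothing else is named, with each barrier counted from the minimum at the reactant end of the path. The two ends of the step are separated by a reaction energy in electronic energy between the minima at the two ends of the path at ωB97M-V/def2-TZVP//B3LYP-D3(BJ)/def2-SVP in the gas phase that comes to 14.0 kcal/mol.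

B: And the saddle point itself, across the methods?

A: On the geometries optimised at B3LYP-D3(BJ)/def2-SVP, the saddle point's and those of the minima on both sides, the barrier in electronic energy above the minimum at the reactant end of the path in the gas phase comes to 30.0 kcal/mol at B3LYP-D3(BJ)/def2-SVP, 29.9 kcal/mol at B3LYP-D3(BJ)/6-31G(d), 28.5 kcal/mol at B3LYP-D3(BJ)/def2-TZVP, 32.6 kcal/mol at ωB97X-D/6-311+G(d,p) and 35.7 kcal/mol at ωB97M-V/def2-TZVP. The blind forecast of 33.0 kcal/mol for the barrier in electronic energy above the minimum at the reactant end of the path at ωB97M-V/def2-TZVP//B3LYP-D3(BJ)/def2-SVP in the gas phase came out 2.7 kcal/mol too low.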